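`C[C:6]1(C#N)[CH2:9][CH2:4][CH2:7]1`

C6-C9 and C4-C7 are the bonds to break, and C6-C7 and C4-C9 are the bonds that become double, in this reaction: `C[C:6]1(C#N)[CH2:9][CH2:4][CH2:7]1>>C[C:6](C#N)=[CH2:7].[CH2:4]=[CH2:9]`. In this step, as in every member of its class, two carbon-carbon bonds break and two carbon-carbon single bonds become double bonds; the members are steps that start from one molecule, all from two public data sets and recomputed here. The class takes in which changing bonds share an atom and leaves out all else in a structure; in size the members go up to 10 non-hydrogen atoms. The reactant is a cyclobutane, a ring of four carbons that runs from C6 through C9, C4 and C7 and back to C6. C6 is the one substituted ring carbon: it is quaternary, bonded to a methyl group, a cyano group, C9 and C7. C9, C4 and C7 are methylene carbons, each with two hydrogens and two ring neighbours. The four ring bonds fall into two pairs. C6-C9 and C4-C7 share no atom, and neither do C6-C7 and C4-C9. Cutting the first pair opens the ring across its middle and leaves two fragments, one with C6 and C7, the other with C4 and C9. The fragment with C6 and C7 is methacrylonitrile: C6 is now an alkene carbon bearing the methyl and cyano groups, C7 is the methylene end, and the new double bond stands directly next to the cyano group. The fragment with C4 and C9 is ethene, with a methylene group at each end. The geometries come from B3LYP-D3(BJ)/def2-SVP; the barriers, electronic energies in the gas phase, count from the minimum at the reactant end of the path. Between B3LYP/def2-SVP and B3LYP-D3(BJ)/def2-SVP this step's barrier moves by +0.1 kcal/mol: from 87.4 kcal/mol to 87.5 kcal/mol. Eight of ten of the 67 steps of its class computed alike show a move between -1.0 kcal/mol and -0.1 kcal/mol, with a median of -0.5 kcal/mol: this step lies over the upper end of that span. A small median move, -0.5 kcal/mol: the allowance is what to mind; what carries over to a next step computed alike is the barrier at B3LYP/def2-SVP plus the class's median, with an allowance of 0.5 kcal/mol, as an estimate of the barrier at B3LYP-D3(BJ)/def2-SVP: in the class itself that held for eight of ten or more of the steps. This step's own barriers, 87.4 kcal/mol at B3LYP/def2-SVP and 87.5 kcal/mol at B3LYP-D3(BJ)/def2-SVP, differ by 0.1 kcal/mol; the sum with the median, 86.9 kcal/mol, is 0.6 kcal/mol off, outside the allowance; for this one step adding the median widens the miss. This step is itself among the 67 steps counted.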